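Which bonds have to be made and broken in `[H]/N=[C:2](/[NH2:8])[CH2:7]C[C:5](C)=[O:6]>>C[C:5]1([OH:6])C[CH2:7]1.N=[C:2]=[NH:8]`, and how far does its barrier depend on the calculation behind it?

Two bonds have to be made, C7-C5 and O6-H8, and two have to be broken, C7-C2 and N8-H8. In the same step C2-N8 rises to a double bond and C5-O6 drops to a single bond. A carbon-carbon bond forms, a hydrogen-oxygen bond forms, a carbon-carbon bond breaks, a hydrogen-nitrogen bond breaks, a carbon-nitrogen single bond becomes a double bond and a carbon-oxygen double bond becomes a single bond: this step and the other members of its class, steps that start from one molecule, taken from a public data set and computed anew, share this pattern of bonds. For the class it counts which bonds change and which of them share an atom, nothing else in the molecule; no member has more than 10 non-hydrogen atoms.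

The reactant is an open chain with an amidine at one end and a methyl ketone at the other. C2 is the amidine carbon, and it carries a doubly bonded imine nitrogen, the amino nitrogen N8 and the methylene carbon C7. N8 carries two hydrogens, and H8 is one of them. C7 is bonded to a second methylene carbon, which has no label and links it to the carbonyl carbon C5. C5 carries a methyl group and the oxygen O6. At the saddle point the reacting atoms form a ring of six atoms. One product, `C[C:5]1([OH:6])C[CH2:7]1`, is a cyclopropanol: its new ring of three carbons holds C5, C7 and the unlabelled methylene carbon, and C5 now bears a hydroxyl group. The other product, `N=[C:2]=[NH:8]`, is a carbodiimide, with C2 doubly bonded to both nitrogens and N8 bearing a single hydrogen.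

Counted from the minimum at the reactant end of the path: electronic energies, gas phase, geometries from B3LYP-D3(BJ)/def2-SVP throughout. Between M06-2X/def2-TZVP and ωB97M-V/def2-TZVP this step's barrier moves by +2.9 kcal/mol: from 89.2 kcal/mol to 92.1 kcal/mol. Among the 60 steps of its class computed alike the median move is +0.2 kcal/mol; between -0.9 kcal/mol and +2.9 kcal/mol lie eight of ten: this step lies at the upper edge of that span. The class's median move is small, +0.2 kcal/mol, so it is the allowance that counts; what carries over to a next step computed alike is the barrier at M06-2X/def2-TZVP plus the class's median, with an allowance of 2.7 kcal/mol, as an estimate of the barrier at ωB97M-V/def2-TZVP: the sum lay that near in eight of ten or more of the steps counted. On this step itself the barrier at M06-2X/def2-TZVP lies 2.9 kcal/mol from the one at ωB97M-V/def2-TZVP; the median added brings it to 89.4 kcal/mol, 2.7 kcal/mol away: within the allowance. The 60 steps counted include this step.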